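Let us start with what stands on the board: `COC(=O)[C:2](C(C)=O)=[N+:7]=[N-:6].C1COC([C:5]#[CH:8])O1>>COC(=O)[C@:2]1(C(C)=O)[N:7]=[N:6][CH:8]=[C:5]1C1OCCO1`. C2 is the diazo carbon, and it carries a methyl ester and an acetyl group. N7 is bonded to C2, and N6 is the terminal nitrogen. On the other partner, C5 is the internal alkyne carbon, and it bears a dioxolane ring through that ring's acetal carbon. C8 is the alkyne end and carries one hydrogen. As drawn, C2-C5 forms and N6-C8 forms, so a ring of five atoms closes: C2, N7, N6, C8 and C5. The drawn product has a nitrogen-nitrogen double bond and a carbon-carbon double bond in that ring.

As drawn, from left to right, this step is a 1,3-dipolar cycloaddition of a diazo compound to an alkyne.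

What should we make of these groups? The forecaster reasoned that the ester and the ketone on C2 would mute its nucleophilic character. The forecaster reasoned that the saturated acetal carbon would offer the alkyne no conjugation. The forecaster judged the orbital match mediocre. The forecaster expected a barrier above that of a simple diazoalkane. The forecaster argued that spending two pi bonds to gain two sigma bonds should make the step favourable. The forecaster concluded that the reaction energy would be negative.

Now we need a number. Energies are given in electronic energy at ωB97M-V/def2-TZVP//B3LYP-D3(BJ)/def2-SVP in the gas phase and a barrier is counted from the complex of the two partners, unless something else is named. The calculation finds a 25.3 kcal/mol barrier above the complex of the two partners, in electronic energy at ωB97M-V/def2-TZVP//B3LYP-D3(BJ)/def2-SVP in the gas phase. As to the height of this climb, the blind forecast of 22.0 kcal/mol for the barrier in electronic energy above the complex of the two partners at ωB97M-V/def2-TZVP//B3LYP-D3(BJ)/def2-SVP in the gas phase turned out 3.3 kcal/mol too low.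

We go through the kinds of energy one at a time, starting from that electronic barrier. Next on our ladder comes a 25.4 kcal/mol barrier above the complex of the two partners, in electronic energy with zero-point energy at ωB97M-V/def2-TZVP//B3LYP-D3(BJ)/def2-SVP in the gas phase. Then we write a 24.3 kcal/mol barrier above the complex of the two partners, in enthalpy at ωB97M-V/def2-TZVP//B3LYP-D3(BJ)/def2-SVP in the gas phase. One rung on stands a 28.8 kcal/mol barrier above the complex of the two partners, in free energy (harmonic, 1 atm) at ωB97M-V/def2-TZVP//B3LYP-D3(BJ)/def2-SVP in the gas phase.

The treatment of low modes after Grimme places each vibration's entropy between that of a harmonic oscillator and that of a free rotor, nearer the rotor the softer the vibration, while zero-point energy and enthalpy stay harmonic. With that treatment we write a 27.3 kcal/mol barrier above the complex of the two partners, in free energy (low modes after Grimme, 1 atm) at ωB97M-V/def2-TZVP//B3LYP-D3(BJ)/def2-SVP in the gas phase. Turning to the standard state, we have a 28.8 kcal/mol barrier above the complex of the two partners, in free energy (harmonic, 1 M) at ωB97M-V/def2-TZVP//B3LYP-D3(BJ)/def2-SVP in the gas phase. Its partner with the treatment of low modes is a 27.3 kcal/mol barrier above the complex of the two partners, in free energy (low modes after Grimme, 1 M) at ωB97M-V/def2-TZVP//B3LYP-D3(BJ)/def2-SVP in the gas phase.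

Now we keep the geometries and change the level. With the saddle point and the minima on both sides kept as optimised at B3LYP-D3(BJ)/def2-SVP, the barrier in electronic energy above the complex of the two partners in the gas phase comes to 21.4 kcal/mol at B3LYP-D3(BJ)/def2-SVP, 19.9 kcal/mol at B3LYP-D3(BJ)/6-31G(d), 20.2 kcal/mol at PBE0-D3(BJ)/def2-SVP, 22.2 kcal/mol at PBE0-D3(BJ)/def2-TZVP and 25.3 kcal/mol at ωB97M-V/def2-TZVP. Taking these one by one, set against B3LYP-D3(BJ)/def2-SVP, B3LYP-D3(BJ)/6-31G(d)//B3LYP-D3(BJ)/def2-SVP lowers the barrier, counted from the complex of the two partners, by 1.5 kcal/mol; both barriers are in electronic energy in the gas phase. Next on the board, set against B3LYP-D3(BJ)/def2-SVP, PBE0-D3(BJ)/def2-SVP//B3LYP-D3(BJ)/def2-SVP lowers the barrier, counted from the complex of the two partners, by 1.2 kcal/mol; both barriers are in electronic energy in the gas phase. Last of the three, set against B3LYP-D3(BJ)/def2-SVP, PBE0-D3(BJ)/def2-TZVP//B3LYP-D3(BJ)/def2-SVP moves the barrier, counted from the complex of the two partners, by 0.8 kcal/mol: the two values count as about the same; both barriers are in electronic energy in the gas phase.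

Continuum solvent comes at the end of our list. On the first of four settings, going from the gas phase to a conductor-like polarizable continuum model of acetonitrile at B3LYP-D3(BJ)/def2-SVP, in electronic energy, raises the barrier, counted from the complex of the two partners, by 1.5 kcal/mol. On the second, going from the gas phase to the SMD (solvation model based on density) continuum model of acetonitrile at B3LYP-D3(BJ)/def2-SVP, in electronic energy, moves the barrier, counted from the complex of the two partners, by 0.6 kcal/mol: the two values count as about the same. On the third, going from the gas phase to a conductor-like polarizable continuum model of toluene at B3LYP-D3(BJ)/def2-SVP, in electronic energy, moves the barrier, counted from the complex of the two partners, by 0.8 kcal/mol: the two values count as about the same. On the fourth, going from the gas phase to the SMD (solvation model based on density) continuum model of toluene at B3LYP-D3(BJ)/def2-SVP, in electronic energy, moves the barrier, counted from the complex of the two partners, by 0.1 kcal/mol: the two values count as about the same.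

Where does the step lead? We read a reaction energy of -39.3 kcal/mol between the minima at the two ends of the path, in electronic energy at B3LYP-D3(BJ)/def2-SVP in the gas phase. We also read a reaction energy of -41.6 kcal/mol between the minima at the two ends of the path, in electronic energy at ωB97M-V/def2-TZVP//B3LYP-D3(BJ)/def2-SVP in the gas phase. The blind forecast of -38.0 kcal/mol for the reaction energy in electronic energy between the minima at the two ends of the path at ωB97M-V/def2-TZVP//B3LYP-D3(BJ)/def2-SVP in the gas phase turned out 3.6 kcal/mol too high.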